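I start from two drawings. `C[C:2](=O)[O:14]O.N[CH:5]=[O:7]>>C[C:2](=O)[O:7][CH:5](N)[O:14]O` is the first reaction. `[NH:3]=[CH2:6].C/[CH:1]=[C:4](\N)[CH3:11]>>C[CH:1]([NH:3][CH3:6])[C:4](N)=[CH2:11]` is the second.

I take the first reaction now and read what goes in. Here a peroxy acid meets formamide. I read the acid. A methyl group sits on a carbonyl carbon, C2. C2 is joined to O14. O14 carries a further oxygen, and that oxygen carries a hydrogen. Then formamide. Its carbon, C5, bears a hydrogen and an amino group. Its oxygen, O7, is double-bonded to C5.

Now the changes. I begin at C2. C2-O14 breaks. O14 goes over to the carbon of formamide. O14-C5 forms. C2 needs a new oxygen and takes O7. C2-O7 forms. C5-O7 drops to a single bond. Those are four changes, all in one closed set of atoms. The reacting atoms form a ring of four atoms at the transition state: C2, O14, C5 and O7.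

I check the product. The acetyl group around C2 now sits on O7, and that makes an ester link. The oxygen pair that starts at O14 now sits on C5. C5 ends with four single bonds: to its hydrogen, to the amino nitrogen, to O7 and to O14. The carbonyl of formamide is gone. The carbonyl on C2 stays in the drawing on both sides, and the oxygen-oxygen bond stays too. The hydrogens sit on the methyl group, on the outer peroxide oxygen, on C5 and on the amino nitrogen, and each one stays where it is drawn. I call the step an exchange of groups around that ring of four.

Each barrier is counted from the separated molecules; all stand at ωB97M-V/def2-TZVP on geometries from B3LYP-D3(BJ)/def2-SVP in the gas phase. Zero-point and thermal terms come from a frequency calculation at B3LYP-D3(BJ)/def2-SVP, at 298.15 K. The first reaction's barrier in kcal/mol: electronic energy 37.7; with zero-point energy 39.3; enthalpy 38.2; free energy (harmonic, 1 atm) 52.3; free energy (low modes after Grimme, 1 M) 50.2.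

Now the second reaction. Here methanimine meets an enamine. In the imine, N3 is double-bonded to C6. N3 bears a hydrogen, and C6 is a methylene end. In the enamine, C1 and C4 share a double bond. C1 bears a hydrogen and a methyl group. C4 bears an amino group and a methyl group, and the carbon of that methyl group is C11. H11 is a hydrogen on C11.

I start with H11. C11-H11 breaks. H11 goes over to C6. H11-C6 forms. C1 reaches across to N3. C1-N3 forms. C6-N3 drops to a single bond. C4-C1 drops to a single bond. C11-C4 rises to a double bond. That is six changes around one closed set of atoms. The reacting atoms form a ring of six atoms at the transition state: H11, C11, C4, C1, N3 and C6.

I check the product again. C6 is now a methyl group on nitrogen. N3 links C1 and C6 and keeps its own hydrogen. C11 is now a methylene end on C4. The double bond of the enamine has moved one place along the chain, and the amino group still sits on C4. The methyl group on C1 stays in place too.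

For the second reaction, in kcal/mol: 39.4 in electronic energy, 39.4 with zero-point energy, 38.1 as an enthalpy, 51.7 as a free energy (harmonic, 1 atm), 49.7 as a free energy (low modes after Grimme, 1 M).

At 298.15 K a move of the standard state from 1 atm to 1 M takes 1.9 kcal/mol (RT ln 24.46) off both free-energy barriers: two molecules become one saddle point in each reaction. Apart from the standard state, the last step moves the first reaction's barrier by about -0.1 and the second's by about -0.1 kcal/mol: the low modes' treatment after Grimme.

I go back to the drawings. Each reaction opens a double bond between carbon and a heteroatom: the carbonyl of formamide in the first reaction, the imine in the second reaction. Each one ends with a new bond from that carbon and a new bond from that heteroatom. The first reaction moves an acetyl group from one oxygen to another. The second reaction moves a hydrogen from one carbon to another and shifts a double bond along a carbon chain. The first reaction carries a peroxide link through from start to end. Its reacting atoms form a ring of four atoms, those of the second reaction a ring of six.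

Side by side, one or more of the bonds that form or break in the second reaction end at a hydrogen atom, in the first reaction none does; both start from two molecules and end as one; the two are paired because their electronic barriers lie within 5.0 kcal/mol, their heavy atoms within three, they share no molecule and are not of one class. The second reaction's barrier is the higher by 1.7 kcal/mol in electronic energy; in free energy (low modes after Grimme, 1 M) no more than 1.0 kcal/mol lies between the two. Step by step, the first reaction's barrier less the second's changes by +1.6 with zero-point energy, by +0.2 on the way to enthalpy, by +0.5 on the way to free energy and by -0.1 kcal/mol in the last step: together +2.2 kcal/mol, from -1.7 kcal/mol in electronic energy to +0.5 kcal/mol in free energy (low modes after Grimme, 1 M); a plus raises the first reaction's barrier against the second's. The largest of the four parts is that of zero-point energy; in 57 of every 100 pairs of this kind (a hydrogen at the changing bonds in one reaction alone; both from two molecules to one) chosen as this one is, computed alike, in which one step leads at all, the same step leads. With zero-point energy the second reaction's barrier changes by 0.0 and the first reaction's by +1.6 kcal/mol: the lower step is the second reaction's.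

C11-H11 breaks at the methyl group that C4 bears in the enamine as drawn. Before anything changes the first reaction has seven bonds to hydrogen as drawn, the second twelve. The first reaction has seven modes above 2,500 cm-1 in the two separate molecules and seven at the saddle point; the second has twelve and eleven; in both the first count equals the number of bonds to hydrogen atoms; in the second reaction one bond to hydrogen breaks, C11-H11, and one such mode is missing at the saddle point; in the first reaction none breaks and none is missing. The modes above 2,500 cm-1 move the first reaction's barrier by +0.1 and the second's by -3.9 kcal/mol: the second reaction's part is the lower; all other modes together move the first's by +1.5 and the second's by +3.9 kcal/mol. What the modes above 2,500 cm-1 take in the second reaction, all other modes together about give back. The zero-point step is the lower where a hydrogen is among the atoms whose bonds form or break, as in 67 of 100 pairs of this kind; here every pair of the kind is counted, whichever step leads, and only the two zero-point steps are compared.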